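The bonds to make and break can be read off the atom labels in this drawing: `Clc1ccccc1[N:2]=[N+:3]=[N-:1].N#CC[CH:5]=[CH2:4]>>N#CC[C@@H:5]1[N:2](c2ccccc2Cl)[N:3]=[N:1][CH2:4]1`. The step drawn here, read from left to right, is a 1,3-dipolar cycloaddition of an azide to an alkene.

Two bonds form, N2-C5 and N1-C4, and no atom leaves either molecule. The azide is the chlorinated partner: a benzene ring is bonded through N2 to the chain N2, N3, N1, and chlorine stands on the ring carbon adjacent to the one that bears N2. As drawn, N3 carries a formal plus charge and N1 a formal minus charge. The other partner is a small nitrile with a terminal alkene: C4 is the methylene end of the double bond, and its neighbour C5 bears one hydrogen and a cyanomethyl group. C5-C4 drops to a single bond. N2-N3 drops to a single bond too. The product holds a ring of five atoms, running from C5 through N2, N3, N1 and C4 back to C5, with a double bond between N3 and N1 and no formal charge on any of them. The aryl group on N2 and the cyanomethyl group on C5 stand on neighbouring ring atoms, and C5 is a stereocentre, drawn as one configuration.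

The structures are the gas-phase ones throughout, and a solvent model is laid on them in single-point calculations; every barrier is taken from the separated molecules; the level is B3LYP-D3(BJ)/def2-SVP throughout, and the kind of energy is electronic. For this step a barrier of 11.0 kcal/mol in a conductor-like polarizable continuum model of acetonitrile stands beside one of 9.8 kcal/mol in the SMD (solvation model based on density) continuum model of acetonitrile, and the shift is -1.2 kcal/mol. Among the steps counted for the class, 647 in all, this change of model moves the barrier by -1.4 kcal/mol in the median; -1.7 kcal/mol to -1.0 kcal/mol covers eight of ten steps; this step, itself counted, lies within that span. For a further step that belongs to this class, the barrier in the conductor-like model of acetonitrile less 1.4 kcal/mol serves as the estimate of the one in the SMD model of acetonitrile; that estimate has a margin of 0.4 kcal/mol, the span's greatest distance from the median; the margin is as wide as the shift scatters in the class and says nothing of a model's accuracy. For the step at hand, 11.0 kcal/mol less 1.4 kcal/mol gives 9.6 kcal/mol; in the SMD model of acetonitrile the calculation finds 9.8 kcal/mol, and that leaves 0.2 kcal/mol, inside the margin; with nothing taken off the gap would be 1.2 kcal/mol.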